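`C[C:1]#[N+:10][C-:9](c1c(F)c(F)c(F)c(F)c1F)[CH:8]=[C:6](C)[CH3:4]>>C/[CH:1]=[N:10]/[C:9](c1c(F)c(F)c(F)c(F)c1F)=[CH:8]\[C:6](C)=[CH2:4]`

`C[C:1]#[N+:10][C-:9](c1ccc(C#N)cc1)[CH:8]=[C:6](C)[CH3:4]>>C/[CH:1]=[N:10]/[C:9](c1ccc(C#N)cc1)=[CH:8]\[C:6](C)=[CH2:4]`

The two reactions shown share their class: either one, taken from left to right as drawn, is a [1,6] shift of hydrogen from a methyl group, cis to the dipole on the far carbon of the vinyl group, to the nitrile carbon of a C-vinyl nitrile ylide, giving a 2-azatriene.

The pentafluorophenyl member and the 4-cyanophenyl member share one chain of named atoms, C1, N10, C9, C8, C6 and C4, and the same bonds change in both. On the left-hand side each member is a nitrile ylide. There C1 carries a methyl group and a triple bond to N10, N10 bears the formal positive charge and C9 the formal negative charge. A double bond joins C8 to C6, and C6 carries two methyl groups, one of which contains C4 and H4.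

On the right-hand side each member is an azatriene with no formal charges. The H4-C1 bond forms and the H4-C4 bond breaks. C4-C6 rises to a double bond, with C4 as a methylene end. C8-C9 rises to a double bond, and C6-C8 drops to a single bond. The triple bond of the nitrile unit is drawn there as a carbon-nitrogen double bond.

The one group that is changed is the aryl group: pentafluorophenyl in the pentafluorophenyl member, 4-cyanophenyl in the 4-cyanophenyl member. On both sides it is attached to C9, an atom of C8-C9. C1 and C4, the atoms that hold the bonds to H4, do not carry it: N10 lies between C9 and C1, while C8 and C6 lie between C9 and C4.

Neither the kind of energy nor the level changes: each number is an electronic reaction energy at B3LYP-D3(BJ)/def2-SVP; reaction energies are ranked with their signs, the more negative being the lower, and not ranked at 1.0 kcal/mol or less apart; the four numbers rest on the structures optimised in the gas phase; for both members the reaction energy is taken between the reactant and the product, each at its lowest located minimum, right-hand side less left-hand side.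

The reaction energies in the gas phase are -18.5 kcal/mol (the pentafluorophenyl member) and -17.3 kcal/mol (the 4-cyanophenyl member): a difference of 1.2 kcal/mol, and the pentafluorophenyl member lies lower.

The pentafluorophenyl member has a reaction energy of -19.0 kcal/mol in a conductor-like polarizable continuum model of toluene, the 4-cyanophenyl member one of -16.9 kcal/mol; the pentafluorophenyl member's reaction energy is the lower of the two, by 2.1 kcal/mol.

On paper, the 4-cyanophenyl member's reaction forwards and the pentafluorophenyl member's backwards add up to an exchange, whose energy is the 4-cyanophenyl member's reaction energy less the pentafluorophenyl member's.

Between the gas phase and the conductor-like model of toluene the shifts in reaction energy are -0.5 kcal/mol for the pentafluorophenyl member, +0.4 kcal/mol for the 4-cyanophenyl member; with its sign, the difference is +1.2 kcal/mol before and +2.1 kcal/mol after the change, 0.9 kcal/mol apart.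

Within the class (123 counted pairs from 113 reactions), the median shift of a reaction energy is 0.2 kcal/mol in size, the median change of a difference 0.2 kcal/mol; eight in ten differences change by 0.3 kcal/mol or less; for the 88 pairs that can be ranked in the gas phase, the ranking in the conductor-like model of toluene is the same in 82, reversed in none and too close to call in 6; the pairs counted for the class include this pair.

In the case of one more pair from this class, take the difference in the conductor-like model of toluene to be its value in the gas phase: within 0.3 kcal/mol of that value eight times out of ten; the lower member stays the lower in 82 of 88 pairs that can be ranked; for a single reaction energy the median shift, 0.2 kcal/mol, is not above the 0.2 kcal/mol by which a difference changes; what is measured is the change of medium, not the error of the continuum model.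

For this pair the rule is off by 0.9 kcal/mol, a miss outside the 0.3 kcal/mol that covers eight pairs in ten; in the gas phase as in the conductor-like model of toluene, the lower reaction energy belongs to the pentafluorophenyl member.

How often such an estimate holds was counted on some computed cases of the class; for further cases it may hold less often.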